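`C/[N+:7]([O-:8])=[CH:4]/c1cccs1.C/[CH:3]=[CH:2]/OC(F)(F)F`

We begin with the ring of five atoms in which the bonds change, and we put it on the board: C4, N7 and O8 come from one molecule, C3 and C2 from the other. Written out with these labels, the whole change is `C/[N+:7]([O-:8])=[CH:4]/c1cccs1.C/[CH:3]=[CH:2]/OC(F)(F)F>>C[N:7]1[O:8][C@H:2](OC(F)(F)F)[C@@H:3](C)[C@H:4]1c1cccs1`. As drawn, from left to right, this step is a 1,3-dipolar cycloaddition of a nitrone to an alkene.

Let us read the structures slowly. In the left-hand molecule, `C/[N+:7]([O-:8])=[CH:4]/c1cccs1`, C4 carries one hydrogen and the thiophene ring and is joined by a double bond to N7. N7 carries the methyl group and a formal positive charge, and O8, bonded to N7, carries a formal negative charge. The other molecule, `C/[CH:3]=[CH:2]/OC(F)(F)F`, has its double bond between C3 and C2. C3 bears a methyl group, and C2 bears the trifluoromethoxy group through its oxygen.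

Now the right-hand side, `C[C@@H:3]1[C@@H:2](OC(F)(F)F)[O:8][N:7](C)[C@@H:4]1c1cccs1`. Here we can walk round a ring of five atoms: N7 to O8, O8 to C2, C2 to C3, C3 to C4, and C4 back to N7. Two new bonds close this ring, C4-C3 and O8-C2. C4-N7 drops to a single bond, and C3-C2 drops to a single bond. As drawn, the thiophene ring and the trifluoromethoxy group come through unchanged. The transition state of this path is exo, with the methyl group on C3 as the reference group.

Before we put numbers on the board, we fix our conventions. Energies are given in electronic energy at B3LYP-D3(BJ)/def2-SVP in the gas phase, unless something else is named, and a barrier is counted from the complex of the two partners. Throughout, bond orders are Wiberg bond orders in the IAO basis.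

We take the path from the reactant end and keep our eyes on C4-C3 and O8-C2. 2% into the stretch of the path in which the bonds change, the electronic energy at B3LYP-D3(BJ)/def2-SVP in the gas phase stands at 9.1 kcal/mol above the complex of the two partners; C4-C3 is 2.74 Å long (bond order 0.05), O8-C2 is 2.46 Å long (0.07).

Where does the transition state lie on this path? The transition state comes at 49% of the stretch of the path in which the bonds change.

How high does it stand above the complex? The calculation gives a barrier in electronic energy above the complex of the two partners at B3LYP-D3(BJ)/def2-SVP in the gas phase that comes to 22.5 kcal/mol. Right beside it we write a barrier in electronic energy above the complex of the two partners at ωB97M-V/def2-TZVP//B3LYP-D3(BJ)/def2-SVP in the gas phase that comes to 25.3 kcal/mol.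

How far have the bond changes come at the transition state? Judged by how far the bond changes have come at the transition state, 40% on average (under 40% early, over 60% late), the transition state is central; the per cent of the stretch says where it lies on the way, which is another measure. The path runs in one stage.

Past the transition state, the atoms to watch are again C4 and C3, then O8 and C2. 73% into the stretch of the path in which the bonds change, the electronic energy at B3LYP-D3(BJ)/def2-SVP in the gas phase stands at 13.7 kcal/mol above the complex of the two partners; C4-C3 is 1.93 Å long (bond order 0.71), O8-C2 is 1.76 Å long (0.69). At 73% of that stretch the path is not yet at its end: the energy there lies 29.5 kcal/mol above the minimum at the product end of the path. In the calculation, the step carries a reaction energy in electronic energy between the minima at the two ends of the path at B3LYP-D3(BJ)/def2-SVP in the gas phase that comes to -15.8 kcal/mol. This step's reaction energy is better taken from ωB97M-V/def2-TZVP, which on the same geometries gives -25.3 kcal/mol.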